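`FC(F)(F)[C@H:10]1[CH2:11][C@H:6]2[CH:5]=[CH:8][C@@H:7]1[CH:9]=[CH:4]2`

The trifluoromethyl group sits on C10, one of the reacting atoms, and the neighbouring C11 is an unsubstituted methylene end. C10 is bonded to the bridgehead C7, and C11 to the bridgehead C6. The two remaining bridges between C6 and C7 each carry one double bond, C5-C8 and C9-C4. The step as drawn is `FC(F)(F)[C@H:10]1[CH2:11][C@H:6]2[CH:5]=[CH:8][C@@H:7]1[CH:9]=[CH:4]2>>FC(F)(F)[CH:10]=[CH2:11].[cH:6]1[cH:5][cH:8][cH:7][cH:9][cH:4]1`. As drawn, from left to right, this step is a retro-Diels-Alder loss of an alkene from a bicyclooctadiene to an arene. Two bonds must break, C6-C11 and C7-C10, and C10-C11 rises to a double bond. The alkene that leaves carries the trifluoromethyl group, and the six carbons left behind make up the arene.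

The saddle point of this step and the minima on both sides were optimised at B3LYP-D3(BJ)/def2-SVP, and every other level named below is a single point on those structures. How high is the barrier at the geometry's own level? What does each other level give for this one saddle point? What becomes of the reaction energy from level to level? And how large is each shift against the geometry's own level?

Energies are given in electronic energy at B3LYP-D3(BJ)/def2-SVP in the gas phase, unless something else is named, and a barrier is counted from the reactant at its lowest located minimum. On that footing the calculation gives the step a 28.4 kcal/mol barrier in electronic energy above the reactant at its lowest located minimum at B3LYP-D3(BJ)/def2-SVP in the gas phase. The first single point assigns this saddle point a 25.9 kcal/mol barrier in electronic energy above the reactant at its lowest located minimum at B3LYP-D3(BJ)/def2-TZVP//B3LYP-D3(BJ)/def2-SVP in the gas phase. The next entry in the series is a 37.1 kcal/mol barrier in electronic energy above the reactant at its lowest located minimum at ωB97X-D/def2-SVP//B3LYP-D3(BJ)/def2-SVP in the gas phase. Its counterpart with the other basis set comes out as a 35.1 kcal/mol barrier in electronic energy above the reactant at its lowest located minimum at ωB97X-D/6-311+G(d,p)//B3LYP-D3(BJ)/def2-SVP in the gas phase. The remaining level assigns the step a 33.9 kcal/mol barrier in electronic energy above the reactant at its lowest located minimum at M06-2X/6-31G(d)//B3LYP-D3(BJ)/def2-SVP in the gas phase.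

Now the two sides of the reaction, in the same order of levels. The step begins this series with a -1.7 kcal/mol reaction energy in electronic energy between the separate, relaxed molecules of the two sides at B3LYP-D3(BJ)/def2-SVP in the gas phase. The first single point yields a -9.1 kcal/mol reaction energy in electronic energy between the separate, relaxed molecules of the two sides at B3LYP-D3(BJ)/def2-TZVP//B3LYP-D3(BJ)/def2-SVP in the gas phase. The next entry is a 5.6 kcal/mol reaction energy in electronic energy between the separate, relaxed molecules of the two sides at ωB97X-D/def2-SVP//B3LYP-D3(BJ)/def2-SVP in the gas phase. Its counterpart is a 1.1 kcal/mol reaction energy in electronic energy between the separate, relaxed molecules of the two sides at ωB97X-D/6-311+G(d,p)//B3LYP-D3(BJ)/def2-SVP in the gas phase. The series closes with a 4.9 kcal/mol reaction energy in electronic energy between the separate, relaxed molecules of the two sides at M06-2X/6-31G(d)//B3LYP-D3(BJ)/def2-SVP in the gas phase.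

Each single point also carries a shift of its own for the barrier, taken here in the order used above. For the first of them, in electronic energy in the gas phase, the change from B3LYP-D3(BJ)/def2-SVP to B3LYP-D3(BJ)/def2-TZVP//B3LYP-D3(BJ)/def2-SVP lowers the barrier, counted from the reactant at its lowest located minimum, by 2.5 kcal/mol. For the second, in electronic energy in the gas phase, the change from B3LYP-D3(BJ)/def2-SVP to ωB97X-D/def2-SVP//B3LYP-D3(BJ)/def2-SVP raises the barrier, counted from the reactant at its lowest located minimum, by 8.7 kcal/mol. For the third, in electronic energy in the gas phase, the change from B3LYP-D3(BJ)/def2-SVP to ωB97X-D/6-311+G(d,p)//B3LYP-D3(BJ)/def2-SVP raises the barrier, counted from the reactant at its lowest located minimum, by 6.8 kcal/mol. For the fourth, in electronic energy in the gas phase, the change from B3LYP-D3(BJ)/def2-SVP to M06-2X/6-31G(d)//B3LYP-D3(BJ)/def2-SVP raises the barrier, counted from the reactant at its lowest located minimum, by 5.5 kcal/mol.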